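The reactant end of the path holds an open chain, and the step as drawn is `C[C:5]#[N+:3][N-:6]/[C:1](C)=[N:2]/c1ccncc1>>C[c:5]1[n:3][n:6][c:1](C)[n:2]1-c1ccncc1`. The step drawn here, read from left to right, is a ring closure of an N-imidoyl nitrile imine to a 4H-1,2,4-triazole. The chain runs through five atoms: C5, N3, N6, C1 and N2. C5 carries a methyl group and is joined to N3. N3 bears the formal positive charge and N6 the formal negative charge, and N6 links N3 to C1. C1 carries another methyl group and is joined to N2. N2 carries a pyridine ring, attached through the ring carbon opposite the ring nitrogen. In the reactant, C5-N3 is drawn as a triple bond, C1-N2 as a double bond and N6-C1 as a single bond. C5 and N2 are the two ends of the chain, and no bond joins them.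

The product carries no formal charges. It holds a five-membered ring bearing two methyl groups and a pyridine ring. Its ring atoms, in order, are C5, N3, N6, C1 and N2, and the pyridine ring stands on N2. One bond forms as drawn: C5-N2 closes the ring. No bond breaks as drawn, and no hydrogen moves. What remains open is where along the path the transition state stands and how high the path climbs.

For what comes next, energies are given in electronic energy at B3LYP-D3(BJ)/def2-SVP in the gas phase, unless something else is named, and a barrier is counted from the minimum at the reactant end of the path, and the bond orders are of Wiberg's kind, in the IAO basis. Where does the transition state lie? The transition state lies at 15% of the stretch of the path in which the bonds change. What does the progress of the bond changes say of that transition state? Judged by how far the bond changes have come, the transition state is early. How high is the barrier? The step has to pass over a barrier in electronic energy above the minimum at the reactant end of the path at B3LYP-D3(BJ)/def2-SVP in the gas phase that comes to 5.5 kcal/mol. Beside it stands a barrier in electronic energy above the minimum at the reactant end of the path at ωB97M-V/def2-TZVP//B3LYP-D3(BJ)/def2-SVP in the gas phase that comes to 4.3 kcal/mol. The path runs in one stage.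

The bond to look at next is C5-N2, which closes the ring. At 24% of the stretch of the path in which the bonds change the electronic energy at B3LYP-D3(BJ)/def2-SVP in the gas phase is 5.2 kcal/mol above the minimum at the reactant end of the path, with C5-N2 at 2.35 Å (bond order 0.24). At what stage of the stretch does C5-N2 reach the midpoint of its change? C5-N2 reaches half of its change at 56% of the stretch of the path in which the bonds change. The atoms to read once more are C5 and N2. At 99% of the stretch of the path in which the bonds change the electronic energy at B3LYP-D3(BJ)/def2-SVP in the gas phase is 31.9 kcal/mol below the minimum at the reactant end of the path, with C5-N2 at 1.49 Å (bond order 1.09). At 99% of that stretch the path is not yet at its end: the energy there lies 16.6 kcal/mol above the minimum at the product end of the path. The step comes out with a -48.5 kcal/mol reaction energy in electronic energy between the minima at the two ends of the path at B3LYP-D3(BJ)/def2-SVP in the gas phase. B3LYP-D3(BJ)/def2-SVP puts this step's reaction energy too high: on the same geometries ωB97M-V/def2-TZVP gives -55.6 kcal/mol.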